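The bonds to find in `c1cc(C/[C:6](=[O+:1]/[O-:3])[CH2:8]c2ccncc2)ccn1>>c1cc(C/[C:6]([O:1][OH:3])=[CH:8]/c2ccncc2)ccn1` are H8-O3, which forms, and H8-C8, which breaks. As drawn, from left to right, this step is a 1,4-shift of a hydrogen from the syn alkyl group of a carbonyl oxide to its end oxygen.

The reactant is a neutral molecule with a carbonyl oxide at its centre, and its two formal charges sit on neighbouring oxygens: O1 carries the plus charge and O3, the end atom, carries the minus charge. O1 is double-bonded to C6 and single-bonded to O3. C6 has no hydrogen of its own. Besides O1 it bears two identical arms, each a methylene carbon joined to a pyridine ring through the ring carbon opposite the nitrogen. C8 is the methylene carbon of one arm. It carries H8, a second hydrogen and its pyridine ring, and a single bond joins it to C6. C8, C6, O1 and O3 make up the chain of four heavy atoms between the two ends of the shift.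

Along that chain, C8-C6 rises to a double bond and C6-O1 drops to a single bond. The product carries no formal charges and is a hydroperoxide: O3 now bears the former H8, O1 links O3 to C6, and C8 bears one hydrogen, its pyridine ring and the new double bond to C6.

B3LYP-D3(BJ)/def2-SVP, gas phase, for energies, geometries and harmonic frequencies alike; in this class one molecule passes through the saddle point, and both barriers count from the reactant at its lowest located minimum. A barrier with zero-point energy is the electronic barrier plus the change in the energy that vibrations retain at absolute zero. This step's barrier is 18.7 kcal/mol in electronic energy and 16.2 kcal/mol with zero-point energy: a correction of -2.5 kcal/mol. Four in five of 52 counted steps of the class show a correction from -3.1 kcal/mol to -2.4 kcal/mol, median -2.7 kcal/mol; this step's correction lies inside that range. For a further step of the class: its electronic barrier less 2.7 kcal/mol, margin 0.4 kcal/mol: enough in at least four of five counted steps. For this step the median correction gives 16.0 kcal/mol, the computed barrier 16.2 kcal/mol: a gap of 0.2 kcal/mol, inside the margin.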